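What does the transition state of `CS/[CH:2]=[CH:8]/[CH:5]=[CH2:9].c1coc(C[CH:4]=[O:6])c1>>CS[C@@H:2]1[CH:8]=[CH:5][CH2:9][O:6][C@@H:4]1Cc1ccco1` look like, and how high is its barrier?

The forecaster could see the two structures, the bonds that change, the level and the medium; it could see no number of the calculation. As drawn, from left to right, this step is a hetero-Diels-Alder reaction of a diene with a heterodienophile. Partner A is `[CH2:9]=[CH:5]/[CH:8]=[CH:2]/SC`, which bears C2, C5, C8 and C9, and partner B is `[O:6]=[CH:4]Cc1ccco1`, which bears C4 and O6. Partner A is a chain of four carbons, C2, C8, C5 and C9, drawn with double bonds at C2-C8 and C5-C9. The methylthio group stands on C2, and C9 is the unsubstituted methylene end. Partner B is an aldehyde whose carbonyl carbon C4 carries a furan ring through one methylene group. As drawn, C2-C4 and C9-O6 form, so a six-membered ring closes through C2, C8, C5, C9, O6 and C4. C8-C5 rises to a double bond, while C2-C8, C5-C9 and C4-O6 each drop to a single bond.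

The forecaster judged the aldehyde to be a weak electrophile with no Lewis acid to help. It expected that the furan-bearing group would neither withdraw electrons strongly nor conjugate with the carbonyl. Two costs should shape the free-energy barrier from the separated molecules: the unactivated aldehyde and the entropy that would be lost when two molecules join. The forecaster reasoned that the sulfur lone pair would steer the nucleophilic end of partner A onto the carbonyl carbon C4, but it mistook C2 for that end, which in this diene is C9, the end far from the sulfur. It expected C2-C4 to be advanced at the transition state, and it expected C9-O6 to stay long. The forecaster concluded that the advanced bond and the lagging bond would average to a central transition state.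

The calculation locates a saddle point with a single imaginary frequency of 545i cm-1. The two new bonds finish with a C2-C4 distance of 1.54 Å at the product end of the path and a C9-O6 distance of 1.41 Å. The saddle point has a C2-C4 distance of 2.09 Å at the transition state. The forecast of 2.02 Å for C2-C4 came out 0.07 Å too short, which counts as a hit. The carbon-oxygen contact of the same structure comes with a C9-O6 distance of 1.95 Å. Concerning that contact, the forecast of 2.60 Å for C9-O6 came out 0.65 Å too long.

For the progress of the bonds, charges are IAO charges and bond orders are Wiberg bond orders in the IAO basis, at B3LYP-D3(BJ)/def2-SVP. The two forming bonds appear as C2-C4 with a bond order of 0.44 at the transition state and C9-O6 with a bond order of 0.41. The carbon chain of partner A has C8-C5 with a bond order of 1.46, C2-C8 with a bond order of 1.36 and C5-C9 with a bond order of 1.42. The carbonyl bond stands as C4-O6 with a bond order of 1.42. C2-C4 has covered 46% of the way to its product bond order, and C9-O6 has covered 42% of the way to its product bond order. On average the two forming bonds stand at 44% of their change in bond order. The blind forecast that the transition state would be central holds: the transition state is central. The structure carries a synchronicity of 0.96 at the transition state, and along the path the bonds change in one stage. In the motion across the saddle point, C2-C4 makes up 50% of the stretching of the two forming bonds in the imaginary mode, and C9-O6 makes up 50% of the stretching of the two forming bonds in the imaginary mode.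

For the frontier orbitals, the gap from the HOMO of partner B to the LUMO of partner A at B3LYP-D3(BJ)/def2-SVP, 5.3 eV, is larger than the gap from the HOMO of partner A to the LUMO of partner B at B3LYP-D3(BJ)/def2-SVP, 4.6 eV.

For the energies that come next, here the level is B3LYP-D3(BJ)/def2-TZVP//B3LYP-D3(BJ)/def2-SVP in the gas phase, energies are told in free energy (low modes after Grimme, 1 atm) and a barrier is measured from the separated molecules, save where something else is named. The overall step carries a 0.9 kcal/mol reaction energy between the separate, relaxed molecules of the two sides, in free energy (low modes after Grimme, 1 atm) at B3LYP-D3(BJ)/def2-TZVP//B3LYP-D3(BJ)/def2-SVP in the gas phase. On the cost of reaching the saddle-point geometry, the electronic distortion energy of partner A at B3LYP-D3(BJ)/def2-SVP in the gas phase, 27.6 kcal/mol, is larger than that of partner B, 14.3 kcal/mol. The two partners then meet with an electronic interaction energy of -22.1 kcal/mol between the two distorted partners at the transition state at B3LYP-D3(BJ)/def2-SVP in the gas phase. The electronic profile has a barrier that comes to 19.9 kcal/mol above the separated molecules, in electronic energy at B3LYP-D3(BJ)/def2-SVP in the gas phase. On the effect of a medium, at B3LYP-D3(BJ)/def2-SVP, in electronic energy, the SMD (solvation model based on density) continuum model of toluene in place of the gas phase raises the barrier, counted from the separated molecules, by 1.3 kcal/mol. With the saddle point and the minima on both sides kept as optimised at B3LYP-D3(BJ)/def2-SVP, the barrier in free energy (low modes after Grimme, 1 atm) above the separated molecules in the gas phase comes to 37.4 kcal/mol at B3LYP-D3(BJ)/def2-SVP, 41.0 kcal/mol at M06-2X/6-311+G(d,p), 35.6 kcal/mol at PBE0-D3(BJ)/def2-SVP, 42.7 kcal/mol at ωB97X-D/6-311+G(d,p) and 41.4 kcal/mol at B3LYP-D3(BJ)/def2-TZVP. The blind forecast of 28.0 kcal/mol for the barrier in free energy (low modes after Grimme, 1 atm) above the separated molecules at B3LYP-D3(BJ)/def2-TZVP//B3LYP-D3(BJ)/def2-SVP in the gas phase came out 13.4 kcal/mol too low. For steps of this kind the more reliable ωB97M-V/def2-TZVP puts the reaction energy about 8 kcal/mol lower than B3LYP-D3(BJ)/def2-TZVP does, which would make it about -7 kcal/mol in free energy for this step. In free energy the step is therefore downhill, not uphill.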